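Which bonds have to be made and broken in `[CH:5]#[N+:2][S-:6].C[C:8]1=[CH:1]CCC1=O>>C[C@:8]12C(=O)CC[C@H:1]1[CH:5]=[N:2][S:6]2`?

The step drawn here, read from left to right, is a 1,3-dipolar cycloaddition of a nitrile sulfide to an alkene.

Two bonds have to be made, C5-C1 and S6-C8, and each joins one atom of the nitrile sulfide to one atom of the alkene. No bond is broken outright in the drawing. Two multiple bonds each give up one bond instead: C5-N2, a triple bond in the reactant, is a double bond in the product, and C1-C8 drops to a single bond.

Now the molecules. The nitrile sulfide `[CH:5]#[N+:2][S-:6]` is a chain of three heavy atoms, C5, N2 and S6. C5 bears one hydrogen, N2 carries the formal positive charge, and S6 carries the formal negative charge and has N2 as its one neighbour. The two ends of the chain, C5 and S6, take up the new bonds, and N2 gains no new partner.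

The alkene `C[C:8]1=[CH:1]CCC1=O` is a cyclopentenone, a five-membered ring that holds a ketone and the double bond C1-C8. C8 bears a methyl group and is bonded to the carbonyl carbon. C1 bears one hydrogen and is bonded to a ring methylene group. As drawn, C5 bonds to the hydrogen-bearing C1, and S6 bonds to the methyl-bearing C8.

The product `C[C@@:8]12[S:6][N:2]=[CH:5][C@@H:1]1CCC2=O` holds a new five-membered ring through C1, C5, N2, S6 and C8, fused to the ketone ring along C1-C8. The formal charges are gone, and C1 and C8 are both stereocentres as drawn.

Counted from the separated molecules: electronic energies, gas phase, geometries from B3LYP-D3(BJ)/def2-SVP throughout. Between B3LYP/def2-SVP and B3LYP-D3(BJ)/def2-SVP this step's barrier moves by -8.5 kcal/mol: from 12.5 kcal/mol to 4.0 kcal/mol. That move has a median of -9.6 kcal/mol in its class (453 steps computed alike) and runs from -11.5 kcal/mol to -7.5 kcal/mol in eight of ten: this step lies inside that span. What to allow for on a next step of this class computed alike: 2.1 kcal/mol around the barrier at B3LYP/def2-SVP with the class's median added, as in eight of ten or more of these steps. On this step itself 12.5 kcal/mol with the median added gives 2.9 kcal/mol, 1.1 kcal/mol from the 4.0 kcal/mol at B3LYP-D3(BJ)/def2-SVP: within that allowance.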